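The left side of the drawing holds two molecules. In `CC(=O)[N-:6]/[N+:8](C)=[N:1]/C`, a chain of three nitrogens, an acetyl group sits on N6, a methyl group on the middle atom N8, and another methyl group on N1. In `C/[CH:7]=[CH:3]/OC(F)(F)F`, a methyl group sits on C7 and a trifluoromethoxy group, attached through its oxygen, sits on C3; each of these two alkene carbons also carries one hydrogen. The right side holds one molecule, `CC(=O)[N:6]1[N:8](C)[N:1](C)[C@H:7](C)[C@H:3]1OC(F)(F)F`.

As drawn, from left to right, this step is a 1,3-dipolar cycloaddition of an azimine to an alkene.

The azimine is drawn with a double bond between N1 and N8 and a single bond between N8 and N6. N8 carries a formal plus charge, and N6 carries a formal minus charge. The alkene has its methyl group and its trifluoromethoxy group on opposite sides of the double bond between C7 and C3. Two bonds are new on the product side. N1-C7 forms, joining the nitrogen end with the methyl group to the alkene carbon with the methyl group. N6-C3 forms, joining the nitrogen with the acetyl group to the carbon with the trifluoromethoxy group. N1-N8 drops to a single bond, and C7-C3 drops to a single bond. The product has a ring of five atoms, made up of N6, N8, N1, C7 and C3, and it carries no formal charge. Each ring nitrogen has three single bonds. C7 and C3 are drawn as stereocentres: C7 holds a hydrogen and a methyl group, and C3 holds a hydrogen and the trifluoromethoxy group.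

Reaction energies are differences between the separate, relaxed molecules of the two sides; electronic energies in the gas phase are used throughout; both levels are run on one set of geometries, from B3LYP-D3(BJ)/def2-SVP. This step's reaction energy reads -41.0 kcal/mol at B3LYP/def2-SVP and -51.5 kcal/mol at B3LYP-D3(BJ)/def2-SVP: a shift of -10.5 kcal/mol. In this class, with 232 steps counted, the same change of level shifts the reaction energy by -9.4 kcal/mol in the median, by -10.9 kcal/mol to -7.8 kcal/mol in eight of ten; among those counted, this step lies inside that span. On a further step of the class, take 9.4 kcal/mol off the value at B3LYP/def2-SVP, and the result estimates that step's reaction energy at B3LYP-D3(BJ)/def2-SVP, give or take 1.6 kcal/mol, that span's farthest reach from its median; the margin is on the shift between the two levels alone, not on how accurate either level is. For this step the rule yields -41.0 kcal/mol less 9.4 kcal/mol, that is -50.4 kcal/mol; the calculation at B3LYP-D3(BJ)/def2-SVP has -51.5 kcal/mol; the two values lie 1.1 kcal/mol apart, inside the margin.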